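What happens in `CCO/[CH:3]=[CH:4]/[CH2:8][B:1](C)C>>CCO[C@@H:3]([CH:4]=[CH2:8])[B:1](C)C`, and what should I allow for in its barrier when the calculation changes?

Start with the bonds: B1-C3 has to be made and B1-C8 has to be broken. As drawn, from left to right, this step is a 1,3-borotropic shift of an allylboron compound.

Let us read the reactant, `CCO/[CH:3]=[CH:4]/[CH2:8][B:1](C)C`, from the boron end. B1 carries three carbon substituents: two methyl groups and the methylene carbon C8. C8 is joined to C4, and C4 is joined by a double bond to C3. C3 and C4 each carry one hydrogen. C3 also carries an ethoxy group, bound through its oxygen. One end of the three-carbon chain therefore bears boron, and the other end bears oxygen. As drawn, the ethoxy group on C3 and the carbon C8 on C4 stand trans across the double bond.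

Now look at the three carbons of the chain. B1 leaves C8 and takes up a bond to C3, at the carbon that holds the ethoxy group. C8-C4 rises to a double bond, and C4-C3 drops to a single bond. The two methyl groups stay on B1, and the ethoxy group stays on C3.

The product, `[CH2:8]=[CH:4][C@H:3](OCC)[B:1](C)C`, has a new bond from boron to C3 and a new terminal double bond between C4 and C8. C3 now bears a hydrogen, the ethoxy group, B1 and C4. Those are four different substituents, which makes C3 a stereocentre, and it is drawn with one defined configuration.

Both barriers are electronic energies in the gas phase, counted from the reactant at its lowest located minimum, on geometries from B3LYP-D3(BJ)/def2-SVP. This step's barrier is 19.5 kcal/mol at B3LYP-D3(BJ)/def2-SVP and 21.4 kcal/mol at B3LYP-D3(BJ)/def2-TZVP: it moves by +1.9 kcal/mol. In its class, 87 steps computed alike, the same change comes to +2.2 kcal/mol in the median and to between +1.6 kcal/mol and +2.8 kcal/mol in eight of ten: this step lies inside that span. For a next step of this class computed alike: add the class's median to the barrier at B3LYP-D3(BJ)/def2-SVP and allow for 0.6 kcal/mol: in eight of ten or more of these steps the sum lay that near the barrier at B3LYP-D3(BJ)/def2-TZVP. On this step itself 19.5 kcal/mol with the median added gives 21.7 kcal/mol, 0.3 kcal/mol from the 21.4 kcal/mol at B3LYP-D3(BJ)/def2-TZVP: within that allowance; taken as it is, the barrier at B3LYP-D3(BJ)/def2-SVP misses that at B3LYP-D3(BJ)/def2-TZVP by 1.9 kcal/mol; this step is one of the 87 steps counted.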